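Six atoms form the ring in which the bonds change at the saddle point of `C[C:4](=O)[CH:9](C[C:3](O)=[O:6])[OH:2]>>C[C:4](=O)[C:3](O)(C[CH:9]=[O:2])[OH:6]`. In this step, as in every member of its class, a carbon-carbon bond forms, a hydrogen-oxygen bond forms, a carbon-carbon bond breaks, a hydrogen-oxygen bond breaks, a carbon-oxygen single bond becomes a double bond and a carbon-oxygen double bond becomes a single bond; the members are steps that start from one molecule, all from two public data sets and recomputed here. In the steps of one class the same bonds change and the same ones share an atom; the members have at most 10 non-hydrogen atoms. The ring runs through H2, O2, C9, C4, C3 and O6. The starting molecule, `C[C:4](=O)[CH:9]([OH:2])C[C:3](=[O:6])O`, is a carboxylic acid with a chain of five carbons. At one end of the chain stands the acid carbon C3, which bears a hydroxyl group and the carbonyl oxygen O6. A methylene group joins C3 to C9. C9 carries one hydrogen and the hydroxyl oxygen O2, and H2 sits on O2. C9 is also bonded to C4, the ketone carbon of an acetyl group. In this molecule C3 and C4 share no bond, and neither do O6 and H2. C4-C9 breaks and C3-C4 forms. O2-H2 breaks and O6-H2 forms. C9-O2 rises to a double bond and C3-O6 drops to a single bond. The product, `C[C:4](=O)[C:3](O)([OH:6])C[CH:9]=[O:2]`, is new in two places: C9 is now an aldehyde carbon with O2 as its carbonyl oxygen, and C3 now bears two hydroxyl groups, the acetyl group and the methylene group. Measured from the minimum at the reactant end of the path, the two barriers share one level, B3LYP-D3(BJ)/def2-SVP in the gas phase, which also gave geometries and harmonic frequencies; in this class one molecule passes through the saddle point. A barrier with zero-point energy is the electronic barrier plus the change in the energy that vibrations retain at absolute zero. This step's barrier is 69.8 kcal/mol in electronic energy and 66.2 kcal/mol with zero-point energy: a correction of -3.6 kcal/mol. In the 162 steps counted for this class the median correction is -3.3 kcal/mol, four in five from -4.6 kcal/mol to -2.2 kcal/mol; this step's correction lies inside that range. For a further step of the class: its electronic barrier less 3.3 kcal/mol, margin 1.3 kcal/mol: enough in at least four of five counted steps. What the median correction gives here, 66.5 kcal/mol, misses the computed 66.2 kcal/mol by 0.3 kcal/mol: inside the margin.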